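Student: How high is the barrier when the carbonyl oxygen of `C[C:5](=[O:4])/[CH:9]=[CH:8]/O` closes onto the other end of the chain, and what does the transition state look like?

Tutor: Let us begin where a forecaster began who saw the structures alone. The forecaster thought of a ring closure of an open conjugated chain. To the forecaster the cyclic product should lie above the open chain in energy. It reasoned that the small ring would be costly, and it reasoned that the conjugation running from the hydroxyl group through the double bond to the carbonyl group would be lost. The hydroxyl group on C8 was expected to help somewhat. The methyl group on C5 was expected to matter hardly at all. The forecaster concluded that the costs would outweigh the help, so the barrier should be high. The forecaster argued that a product so much above the reactant should pull the transition state toward itself. The new carbon-oxygen bond was expected to have come a good way at that point. The forecaster judged that the forming distance would be short, since oxygen was thought to be a small atom and the short chain should keep the partners close.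

Before the numbers, read the drawing once for yourself. Written with labels, the step is `C[C:5](=[O:4])/[CH:9]=[CH:8]/O>>C[C:5]1=[CH:9][C@@H:8](O)[O:4]1`. O4 is the carbonyl oxygen, C5 the carbonyl carbon with the methyl group, C9 the next carbon of the chain, and C8 the carbon that bears the hydroxyl group. C8-O4 forms. C8-C9 drops to a single bond, C5-C9 rises to a double bond, and C5-O4 drops to a single bond. The product `CC1=C[C@@H](O)O1` is a ring of four atoms.

Now the geometry. The optimised saddle point shows C8-O4 measuring 1.98 Å at the transition state, and the same contact ends as C8-O4 measuring 1.50 Å at the product end of the path. On that distance, the blind forecast of 1.95 Å for C8-O4 at the transition state came out 0.03 Å too short, which counts as a hit.

For the energy we need a convention: the level is B3LYP-D3(BJ)/def2-SVP in the gas phase and the energies are given in electronic energy, unless something else is named; a barrier is counted from the minimum at the reactant end of the path. The climb from the open chain comes out as a barrier of 39.7 kcal/mol in electronic energy above the minimum at the reactant end of the path at B3LYP-D3(BJ)/def2-SVP in the gas phase. The blind forecast of 40.0 kcal/mol for the barrier in electronic energy above the minimum at the reactant end of the path at B3LYP-D3(BJ)/def2-SVP in the gas phase came out 0.3 kcal/mol too high, which counts as a hit. The closed ring is reached with a 28.5 kcal/mol reaction energy in electronic energy between the minima at the two ends of the path at B3LYP-D3(BJ)/def2-SVP in the gas phase.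

What remains is how far the bonds have come at the top. A word on terms: by bond order is meant the Wiberg bond order in the IAO basis, by charge the IAO charge. The calculation finds a C8-O4 bond order of 0.44 at the transition state, and C8-O4 has made 49% of its change in bond order. Around the ring of four reacting atoms stand a C8-C9 bond order of 1.16, a C5-C9 bond order of 1.47 and a C5-O4 bond order of 1.35. As for the position along the path, the blind forecast that the transition state would be late does not hold: this is a central transition state.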